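`C(=C(\C=C\[C@H]1C(C)=CC[CH2:5]C1(C)C)C)/C=C\C(=C\C=O)C.[N:2]1([O:3])C(=O)c2ccccc2C1=O`

Start with C5-H5 and H5-O3, the bonds at stake in this step: `C(=C(\C=C\[C@H]1C(C)=CC[CH2:5]C1(C)C)C)/C=C\C(=C\C=O)C.[N:2]1([O:3])C(=O)c2ccccc2C1=O>>C(=C/C(C)=C/C=O)/C=C(C)/C=C/[C@H]1C(C)=CC[CH:5]C1(C)C.c12ccccc2C([N:2](C1=O)[OH:3])=O`. You have to break C5-H5 and make H5-O3. Read left to right, the step is a hydrogen atom transfer to the phthalimide N-oxyl radical.

What surrounds the reacting atoms? Take C5 in the substrate: it is a ring carbon carrying two hydrogens, H5 among them. On one side it has a ring methylene, on the other the ring carbon with two methyl groups. The conjugated chain with the aldehyde at its tip stands one ring carbon beyond that. Now the other partner. In the phthalimide oxyl, O3 sits on N2, and N2 carries two carbonyl groups. So what do you ask? How far is H5 from C5 at the saddle, and how far from O3? And what about N2-O3, the bond right beside the oxygen that receives the hydrogen?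

For reference, the calculation yields C5-H5 of length 1.09 Å at the reactant end and H5-O3 at 0.98 Å in the path's last minimum. The computed saddle point shows lengths of 1.21 Å for H5-O3 and 1.34 Å for C5-H5 at the saddle. For N2-O3 you get N2-O3 at 1.25 Å at the start of the path, N2-O3 at 1.33 Å in the transition state and N2-O3 at 1.36 Å in the path's last minimum.

How high does the barrier lie, then? For the energies, barriers are counted from the complex of both partners, in gas-phase electronic energy. The origin of both energies and geometries is the neural network potential OrbMol v2. The potential approximates ωB97M-V/def2-TZVPD. A small network taught on like steps at the potential's target DFT level adjusted the electronic energies and left the geometries unchanged. The step faces a 24.1 kcal/mol barrier. And where does the step finish? The computation finds an energy of reaction of 14.6 kcal/mol, between the path's two minima, where the products stay together as one complex. Only one starting arrangement and conformer of the partners was followed. Zero-point energy is missing from the electronic energies, and a hydrogen moves in this step.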